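A: How high is the barrier in this molecule?

B: Start with the drawing. `c1(ccc(F)c(c1)-c1nc[c:5]([CH3:3])[c:1](-[n:6]2[c:10](=[O:9])n(C)c3cnc[cH:2][c:8]32)[cH:7]1)Cl`

A: I see a five-membered ring holding two nitrogens, fused to a six-membered ring holding one nitrogen. A methyl group sits on one nitrogen of the five-membered ring, and the other nitrogen, N6, is bonded to C1 of a pyridine ring.

B: That pyridine ring carries a further ring on its far side, a phenyl ring bearing chlorine and fluorine. The coordinates and energies are those of a neural network potential, OrbMol v2.

A: What happens along N6-C1, then?

B: No bond forms or breaks: this is the passage of two joined aromatic rings through one plane.

A: Which atoms stand on either side of that bond?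

B: Of the four atoms beside the axis, C8 belongs to a fused ring, C10 bears a carbonyl oxygen, C5 bears a methyl group and C7 bears a hydrogen.

A: The drawing leaves the passage open. Which atoms meet which on the way through?

B: At the top of the barrier C8 faces C7 and C10 faces C5.

A: And how far from level do the two rings sit along the way?

B: The twist of one ring against the other reads 3° at the top of the barrier, against about 55° in the starting form and about 55° in the final form. The torsion C8-N6-C1-C5 measures 175° at the top of the barrier.

A: Which contacts tighten at that point?

B: At the top of the barrier, where C8 meets C7, H2···H7 is down to 1.72 Å. On the edge where C10 faces C5, the closest contact at the top of the barrier is O9···H3 at 2.30 Å.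

A: Do the bond and the angle at C1 give way at all?

B: N6-C1 goes from 1.42 Å in the starting form to 1.43 Å at the top of the barrier and to 1.42 Å in the final form. The angle N6-C1-C7 passes from 118° through 116° at the top of the barrier to 119°.

A: Now the energies. What does the turn cost?

B: The measure is gas-phase electronic energy, from the starting minimum, unless said otherwise. The path runs through a saddle point 17.6 kcal/mol above the start in electronic energy, and the same point gives a barrier of 19.4 kcal/mol in free energy at 298 K, Grimme's treatment of low modes. The path was traced from one starting conformer.

A: Do the two ends of the path differ?

B: The end minus the start is 0.5 kcal/mol in electronic energy, too little to call one the lower. The free energy of the step at 298 K comes to 0.4 kcal/mol.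

A: What did the source of these numbers learn from?

B: The potential imitates ωB97M-V/def2-TZVPD.

A: Was the other passage through the plane followed too?

B: A second flat form, C8 beside C5, was left out.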